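Reading the groups off `C[Si](C)(C)[C:2]1=[CH:6][CH2:11][CH:5]=[CH:10][CH2:1]1>>C[Si](C)(C)[c:2]1[cH:6][cH:11][cH:5][cH:10][cH:1]1.[H][H]`: a trimethylsilyl group sits on C2, and C2 is bonded to C1, one of the two methylene carbons that react. As drawn, from left to right, this step is a loss of dihydrogen from a cyclohexa-1,4-diene to an arene. The other methylene carbon is C11. On the left stands one molecule, the diene `C[Si](C)(C)[C:2]1=[CH:6][CH2:11][CH:5]=[CH:10][CH2:1]1`, a six-membered ring with two double bonds, C6-C2 and C10-C5. C2 carries silicon and no hydrogen. The two methylene carbons stand opposite each other in the ring. C11 bears H11 and a second hydrogen, and C1 bears H1 and a second hydrogen. Both neighbours of C11, C6 and C5, are alkene carbons with one hydrogen each. C1 has one neighbour of that kind, C10, and the silicon-bearing C2 on its other side. On the right stand two molecules: the arene `C[Si](C)(C)[c:2]1[cH:6][cH:11][cH:5][cH:10][cH:1]1`, with the trimethylsilyl group on C2, and dihydrogen, `[H][H]`, made up of H11 and H1. In the arene all six ring bonds are drawn alike: C6-C2 and C10-C5 are no longer drawn double, and C11-C6, C11-C5, C2-C1 and C1-C10 are no longer drawn single. C11 and C1 each carry one hydrogen there. Two bonds are gone, H11-C11 and C1-H1, and one is new, H11-H1, joining two hydrogens that sat on separate ring carbons. The geometries come from B3LYP-D3(BJ)/def2-SVP and stay the same at both levels; a reaction energy is the difference between the separate, relaxed molecules of the two sides; the comparison is of electronic energies in the gas phase. At B3LYP-D3(BJ)/def2-SVP this step's reaction energy is -1.6 kcal/mol; at B3LYP-D3(BJ)/def2-TZVP it is -3.4 kcal/mol, a shift of -1.8 kcal/mol. In this class, with 117 steps counted, the median shift is -1.9 kcal/mol and eight of ten fall between -2.1 kcal/mol and -1.6 kcal/mol; among those counted, this step lies inside that span. With a further step of this class in hand, the reaction energy at B3LYP-D3(BJ)/def2-TZVP is estimated as the one at B3LYP-D3(BJ)/def2-SVP less 1.9 kcal/mol, with a margin of 0.3 kcal/mol (how far that span reaches from its median); the margin is on the shift between the two levels alone, not on how accurate either level is. This step by the rule: -1.6 kcal/mol less 1.9 kcal/mol comes to -3.5 kcal/mol; at B3LYP-D3(BJ)/def2-TZVP the calculation gives -3.4 kcal/mol; the two values lie 0.1 kcal/mol apart, inside the margin.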